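`[H]/[N:5]=[N+:1]1\[N-:7][CH2:8][NH+:9]=[C:4]1[CH2-]`

Student: How high is the barrier for this ring opening, and how does the number depend on the level at which it is evaluated?

Tutor: Begin with the bonds. N1-C4 breaks and C8-N9 breaks, and no bond forms in this step. The reactant `[H]/[N:5]=[N+:1]1\[N-:7][CH2:8][NH+:9]=[C:4]1[CH2-]` is a ring whose members are N1, N7, C8, N9 and C4. N1 bears a formal positive charge and carries the exocyclic nitrogen N5 with its hydrogen. N7 bears a formal negative charge. N9 is drawn as a positively charged nitrogen with a double bond to C4, and C4 holds a methylene end that is drawn with a negative charge. Cut the ring at the two bonds named and it separates into two molecules. One is the chain `[H]/[N:5]=[N:1]\[N:7]=[CH2:8]`, which keeps N5, N1, N7 and C8. In it C8-N7 rises to a double bond, and N1-N7 remains a single bond in the drawing. The other fragment is `C=[C:4]=[NH:9]`, which keeps C4, N9 and the methylene carbon; in it the bond from C4 to that carbon rises to a double bond, and none of its atoms is drawn with a formal charge. At the saddle point the reacting atoms form a ring of five atoms.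

The drawing carries you to this point, and what remains are questions of energy. How high is the climb from the reactant to the saddle point? What does each level make of it? What is the share of the dispersion term? One convention comes before any number: barriers are counted from the minimum at the reactant end of the path; unless something else is named they are given in electronic energy, in the gas phase, at B3LYP-D3(BJ)/def2-SVP. The saddle point and the minima on both sides were optimised there, and the other levels are single points on those structures.

At the geometry's own level the ring opening has a 47.4 kcal/mol barrier in electronic energy above the minimum at the reactant end of the path at B3LYP-D3(BJ)/def2-SVP in the gas phase. For the products, the calculation finds a reaction energy of 30.0 kcal/mol in electronic energy between the minima at the two ends of the path at B3LYP-D3(BJ)/def2-SVP in the gas phase.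

Now leave out the dispersion term. The step then shows a 47.8 kcal/mol barrier in electronic energy above the minimum at the reactant end of the path at B3LYP/def2-SVP//B3LYP-D3(BJ)/def2-SVP in the gas phase, and beside it stands a reaction energy of 27.8 kcal/mol in electronic energy between the minima at the two ends of the path at B3LYP/def2-SVP//B3LYP-D3(BJ)/def2-SVP in the gas phase. As for the term itself, at B3LYP-D3(BJ)/def2-SVP, in electronic energy, the D3(BJ) dispersion term moves the barrier, counted from the minimum at the reactant end of the path, by 0.4 kcal/mol, which counts as about the same.

One set of single points remains. Its computed values are a 50.0 kcal/mol barrier in electronic energy above the minimum at the reactant end of the path at M06-2X/def2-TZVP//B3LYP-D3(BJ)/def2-SVP in the gas phase and a reaction energy of 25.0 kcal/mol in electronic energy between the minima at the two ends of the path at M06-2X/def2-TZVP//B3LYP-D3(BJ)/def2-SVP in the gas phase. For the barrier, going from B3LYP-D3(BJ)/def2-SVP to M06-2X/def2-TZVP//B3LYP-D3(BJ)/def2-SVP, in electronic energy in the gas phase, raises the barrier, counted from the minimum at the reactant end of the path, by 2.6 kcal/mol.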